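`[CH:2]#[N+:4][CH2-:8].CN(C)/[CH:6]=[CH:7]/C#N`

Which bonds change when this nitrile ylide meets this substituted alkene, and what barrier does the step have?

The alkene carries a dimethylamino group on C6 and a cyano group on C7, one hydrogen stands on each of these two carbons, and the two groups are drawn trans across the double bond. The nitrile ylide carries no group beyond its hydrogens: C2 bears one hydrogen, C8 bears two, and N4 stands between them. The step as drawn is `[CH:2]#[N+:4][CH2-:8].CN(C)/[CH:6]=[CH:7]/C#N>>CN(C)[C@H:6]1[CH:2]=[N:4][CH2:8][C@@H:7]1C#N`. The step drawn here, read from left to right, is a 1,3-dipolar cycloaddition of a nitrile ylide to an alkene.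

In the nitrile ylide, C2 is triply bonded to N4, N4 bears a formal positive charge and C8 a formal negative charge. The three atoms C2, N4 and C8 make up a chain, and its two ends are the carbons that react. The alkene brings C6 and C7, joined by the double bond. Two bonds form. C2-C6 joins the end with one hydrogen to the carbon with the dimethylamino group, and C8-C7 joins the methylene end to the carbon with the cyano group. In the same step C6-C7 drops to a single bond.

The product is a five-membered ring of C2, N4, C8, C7 and C6, and it bears neither formal charge. C2 keeps its hydrogen and is now doubly bonded to N4, C8 is a ring methylene, and C6 and C7 each keep their hydrogen and their group and are drawn as stereocentres.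

Both barriers are electronic energies in the gas phase, counted from the separated molecules, on geometries from B3LYP-D3(BJ)/def2-SVP. This step's barrier is 6.1 kcal/mol at B3LYP-D3(BJ)/def2-SVP and 7.6 kcal/mol at ωB97M-V/def2-TZVP: it moves by +1.5 kcal/mol. Eight of ten of the 104 steps of its class computed alike show a move between +2.2 kcal/mol and +3.2 kcal/mol, with a median of +2.7 kcal/mol: this step lies under the lower end of that span. The barrier at B3LYP-D3(BJ)/def2-SVP with the class's median added came within 0.5 kcal/mol of the barrier at ωB97M-V/def2-TZVP in eight of ten or more of these steps: allow for as much on a next step of the class. For this step the sum is 8.8 kcal/mol and the barrier at ωB97M-V/def2-TZVP 7.6 kcal/mol: 1.2 kcal/mol apart, outside the allowance; with nothing added the two barriers lie 1.5 kcal/mol apart; this step is one of the 104 steps counted.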